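In `C[C:9]#[N+:2][N-:10][C:8](c1ccoc1)=[C:5](C)[CH3:1]>>C/[CH:9]=[N:2]/[N:10]=[C:8](/c1ccoc1)[C:5](C)=[CH2:1]`, a methyl group sits on C9, the nitrile carbon of the reactant, and a chain runs from C9 through N2 and N10 to C8. C8 bears a furan ring, attached through a carbon that has no bond to the ring oxygen, and is double-bonded to C5. C5 carries two methyl groups, and one of them, C1, bears the migrating H1. The step drawn here, read from left to right, is a [1,6] shift of hydrogen from a methyl group, cis to the dipole on the far carbon of the vinyl group, to the nitrile carbon of an N-vinyl nitrile imine, giving an azine. This shift is one of two rival steps of this nitrile imine, and this calculation does not show it to beat the other, ring closure to a 4H-pyrazole. The reactant is neutral overall, with a formal positive charge on N2 and a formal negative charge on N10. C1 and C9 are the two ends of the shift: the H1-C1 bond breaks and the H1-C9 bond forms. C1-C5 rises to a double bond, C5-C8 drops to a single bond, and C8-N10 rises to a double bond. N2-C9, a triple bond in the reactant, is a double bond in the product. In the product, C9 bears the former H1 beside its methyl group, C1 is a methylene end, and both formal charges are gone. On geometries from B3LYP-D3(BJ)/def2-SVP throughout: electronic energies in the gas phase, with barriers from the reactant at its lowest located minimum. Between M06-2X/def2-TZVP and ωB97M-V/def2-TZVP this step's barrier moves by -1.2 kcal/mol: from 25.7 kcal/mol to 24.5 kcal/mol. The median move among 99 steps of its class computed alike is -1.9 kcal/mol; eight of ten are found in the span from -3.8 kcal/mol to -1.4 kcal/mol: this step lies over the upper end of that span. Take the barrier at M06-2X/def2-TZVP of a next step computed alike and add the median of its class; the barrier at ωB97M-V/def2-TZVP should lie within 1.9 kcal/mol of that: no fewer than eight of ten counted steps lay within the allowance. Left as they are, this step's two barriers are 1.2 kcal/mol apart; the sum with the median, 23.8 kcal/mol, is 0.7 kcal/mol off, within the allowance; the allowance is the greater distance from the median to an end of the span, so a step past the end nearer the median may still lie within it. This step is not among the 99 steps counted.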